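On seeing `c1cc(cc2c1occ(c2=O)/C=N/c1[c:9]([O-:7])c(Cl)ccc1)Br.C[CH2:3][Br:4]>>c1oc2c(cc(Br)cc2)c(=O)c1/C=N/c1cccc([c:9]1[O:7][CH2:3]C)Cl.[Br-:4]`, the forecaster pictured O7 coming in at C3 opposite to Br4, with the three atoms close to collinear. In kind, the step is an SN2 attack on an alkyl halide by an aryloxide.

The forecaster judged O7 to be a weak nucleophile. It reasoned that the negative charge on O7 would be spread into its ring and reduced by the pull of the neighbouring chlorine. It argued that the imine would carry this charge further into the fused ring system, and that O7 would have to gather the charge back before it could bond. The methyl group on C3 was thought to add a further penalty beside the incoming oxygen. Bromide should be a very good leaving group, but the forecaster mistakenly reasoned that the departing anion would be nearly as weakly basic as the attacking one, when bromide is in fact the weaker base. On the forecaster's premise, the step should be only mildly exothermic or close to thermoneutral. The forecaster concluded that the barrier would stand above that of a simple alkoxide. It reasoned that the low driving force would give a fairly central transition state. C3-Br4 should then stretch past its length in the bromoethane. O7-C3 should stand past its length in the finished ether.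

Behind both energies and geometries stands a neural network potential named OrbMol v2. For the numbers that answer these questions, numbers mean gas-phase electronic energy, measured from the complex of the two partners, except where stated. The calculation shows a 13.7 kcal/mol barrier. The blind forecast of 21.0 kcal/mol for the barrier ended up 7.3 kcal/mol too high. The barrier belongs to a single initial conformer.

Next comes the structure of the saddle point, and GFN2-xTB supplied both the charges and the Wiberg bond orders. The transition state carries an O7-C3 bond order of 0.30 at the transition state beside a C3-Br4 bond order of 0.53. The link between the oxygen and its ring shows a C9-O7 bond order of 1.37.

The lengths complete this picture, with the bond to bromine taken up here. The reactants have C3-Br4 of length 1.98 Å at the start of the path, and the optimised saddle point shows C3-Br4 at 2.45 Å at the saddle. The guess of 2.42 Å for C3-Br4 came out 0.03 Å too short.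

On the oxygen side, the product has O7-C3 measuring 1.45 Å at the end of the path. The transition state has O7-C3 of length 2.09 Å in the transition structure. The forecast of 1.97 Å for O7-C3 proved 0.12 Å too short. The potential approximates ωB97M-V/def2-TZVPD.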